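The forecaster could see two drawn structures, the list of bonds that change, and the method to be used. No geometry, energy or bond order was on view. The starting material is `C/C=C(/O)NC(C)=O`, and the product is `[H]/N=C(\O)C(C)C(C)=O`. With labels on the reacting atoms the step is `C[C:9](=O)[NH:1]/[C:6](O)=[CH:4]\C>>[H]/[N:1]=[C:6](\O)[CH:4](C)[C:9](C)=O`.

Anyone can follow the drawing. The acetyl carbon C9 hangs on N1. N1 is bonded to C6, which carries a hydroxyl group and is double-bonded to C4, and C4 carries a methyl group. In the product the acetyl group stands on C4. The C9-C4 bond forms and the N1-C9 bond breaks. N1-C6 rises to a double bond, and C6-C4 drops to a single bond. The reacting atoms N1, C6, C4 and C9 make a ring of four atoms at the transition state.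

The forecaster reasoned that a shift through so small a ring would be poorly aligned. It reasoned that C9 would have to bend away from its place on nitrogen while C4 reached across the ring for it. In the forecaster's view the stabilisation of the amide linkage would be given up along the way with nothing to replace it. The forecaster thought that the oxygen on C9 could take up some negative charge, and that the hydroxyl group on C6 would push electron density toward C4. The forecaster judged that neither effect would remove the geometric penalty, and it expected a high barrier for that reason. The forecaster argued that making and breaking should be coupled in one cyclic array. It assumed that the energies of the two ends would lie close, since an enol and an amide would be traded for a ketone and an imidic acid. The forecaster concluded that the transition state should be central. Both changing bonds were expected to be partial there, the new one fairly long and the old one stretched.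

Now to the optimised structures, geometry before energy. The acetyl group starts with an N1-C9 distance of 1.36 Å at the reactant end of the path, and in the end it sits on carbon with a C9-C4 distance of 1.54 Å at the product end of the path. At the saddle point the calculation finds a C9-C4 distance of 2.11 Å at the transition state. For this new bond, the forecast of 2.05 Å for C9-C4 came out 0.06 Å too short, which counts as a hit. The bond to nitrogen shows an N1-C9 distance of 1.66 Å. The forecast of 1.95 Å for N1-C9 came out 0.29 Å too long.

How far have the bonds come at that point? A word on terms: by bond order is meant the Wiberg bond order in the IAO basis, by charge the IAO charge, at B3LYP-D3(BJ)/def2-SVP. In those terms, C9-C4 has made 43% of its change in bond order at the transition state, and N1-C9 has made 47% of its change in bond order. The other two sides of the ring show a bond order of 1.45 for N1-C6 and a bond order of 1.15 for C6-C4. The course of the step is simple: the path has a single stage, and along the path N1-C9 and C9-C4 change together. Taking both bonds at once, on average the two forming and breaking bonds stand at 45% of their change in bond order at the transition state. On the position of the saddle point along the path, the blind forecast that the transition state would be central holds: this is a central transition state.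

What remains is the height of the climb and the energy change from end to end. The convention comes first: barriers are counted from the minimum at the reactant end of the path; unless something else is named they are given in electronic energy, in the gas phase, at ωB97M-V/def2-TZVP//B3LYP-D3(BJ)/def2-SVP. Between starting material and product the calculation gives a reaction energy of 4.9 kcal/mol in electronic energy between the minima at the two ends of the path at ωB97M-V/def2-TZVP//B3LYP-D3(BJ)/def2-SVP in the gas phase. At this level the step lies on the uphill side of the forecaster's guess that the two ends would be close in energy. Three functionals were applied to the same geometries. One of them yields a barrier in electronic energy above the minimum at the reactant end of the path at B3LYP-D3(BJ)/def2-SVP in the gas phase that comes to 64.1 kcal/mol. A second one yields a barrier in electronic energy above the minimum at the reactant end of the path at M06-2X/def2-TZVP//B3LYP-D3(BJ)/def2-SVP in the gas phase that comes to 64.2 kcal/mol. The third returns a barrier in electronic energy above the minimum at the reactant end of the path at ωB97M-V/def2-TZVP//B3LYP-D3(BJ)/def2-SVP in the gas phase that comes to 62.7 kcal/mol. Against that value, the blind forecast of 39.0 kcal/mol for the barrier in electronic energy above the minimum at the reactant end of the path at ωB97M-V/def2-TZVP//B3LYP-D3(BJ)/def2-SVP in the gas phase came out 23.7 kcal/mol too low.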